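Drawn out, the step is `CC(C)[C:3](C(C)C)=[C:5]=O.[CH:2]#[CH:4]>>CC(C)[C:3]1(C(C)C)[C:5](=O)[CH:2]=[CH:4]1`. Two isopropyl groups sit on C3, and C3 is joined by a double bond to C5, which carries the oxygen through a second double bond. The partner is acetylene, with one hydrogen on C2, one on C4, and nothing else. So the only groups on or next to the reacting carbons are the two isopropyl groups and the oxygen.

Reading across to the right side, C3-C4 forms and C5-C2 forms, so a four-membered ring closes. C3-C5 drops to a single bond. C2-C4 is drawn triple on the left and double on the right. The oxygen stays on C5, and both isopropyl groups stay on C3, which is now a ring carbon with four carbon neighbours. The step drawn here, read from left to right, is a [2+2] cycloaddition of a ketene with an alkyne to a cyclobutenone.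

All of that comes from the drawing. What the drawing cannot give is a height, and for anyone planning this step the height of the barrier is the number to look for. A barrier also comes with a level attached. The calculation located the saddle point and the minima on both sides at B3LYP-D3(BJ)/def2-SVP, and each other level named below is a single point on those geometries. The level is B3LYP-D3(BJ)/def2-SVP in the gas phase and the energies are given in electronic energy, unless something else is named; a barrier is counted from the separated molecules.

What happens to the barrier when those same structures are taken to another level? Which way does each shift go, and by how much? How high is the barrier at each level? And does the reaction energy differ from level to level as well?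

Begin with the level whose name starts the same way; in the calculation, going from B3LYP-D3(BJ)/def2-SVP to B3LYP/6-31G(d)//B3LYP-D3(BJ)/def2-SVP, in electronic energy in the gas phase, raises the barrier, counted from the separated molecules, by 3.9 kcal/mol. Next comes a new functional name with a new basis set, and the computed result is that going from B3LYP-D3(BJ)/def2-SVP to PBE0-D3(BJ)/def2-TZVP//B3LYP-D3(BJ)/def2-SVP, in electronic energy in the gas phase, moves the barrier, counted from the separated molecules, by 0.4 kcal/mol, which counts as about the same. The third name brings its own functional and basis set again, and here going from B3LYP-D3(BJ)/def2-SVP to ωB97X-D/6-311+G(d,p)//B3LYP-D3(BJ)/def2-SVP, in electronic energy in the gas phase, raises the barrier, counted from the separated molecules, by 6.2 kcal/mol.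

So how high is the climb over this one saddle point? In the calculation, keeping the structures of the saddle point and of the minima on both sides as B3LYP-D3(BJ)/def2-SVP gave them, the barrier in electronic energy above the separated molecules in the gas phase is 25.3 kcal/mol at B3LYP-D3(BJ)/def2-SVP, 29.2 kcal/mol at B3LYP/6-31G(d), 24.9 kcal/mol at PBE0-D3(BJ)/def2-TZVP and 31.5 kcal/mol at ωB97X-D/6-311+G(d,p).

Now the energy of the whole step, from one side of the arrow to the other. The starting figure from the calculation is a reaction energy in electronic energy between the separate, relaxed molecules of the two sides at B3LYP-D3(BJ)/def2-SVP in the gas phase that comes to -44.7 kcal/mol. The same structures then carry a reaction energy in electronic energy between the separate, relaxed molecules of the two sides at B3LYP/6-31G(d)//B3LYP-D3(BJ)/def2-SVP in the gas phase that comes to -39.6 kcal/mol. Next comes a reaction energy in electronic energy between the separate, relaxed molecules of the two sides at PBE0-D3(BJ)/def2-TZVP//B3LYP-D3(BJ)/def2-SVP in the gas phase that comes to -47.2 kcal/mol, and the final entry is a reaction energy in electronic energy between the separate, relaxed molecules of the two sides at ωB97X-D/6-311+G(d,p)//B3LYP-D3(BJ)/def2-SVP in the gas phase that comes to -44.6 kcal/mol.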